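Only the structures and the list of changing bonds lay before the forecaster; no computed energy, length or charge was in view. The step as drawn is `O=C1CC[N+:4](=[CH2:9])[N-:1]1.C[C:5]#[C:3]CC#N>>C[C:5]1=[C:3](CC#N)[N:1]2C(=O)CC[N:4]2[CH2:9]1`. As drawn, from left to right, this step is a 1,3-dipolar cycloaddition of an azomethine imine to an alkyne. Partner A is `[CH2:9]=[N+:4]1CCC(=O)[N-:1]1`, which bears N1, N4 and C9, and partner B is `C[C:5]#[C:3]CC#N`, which bears C3 and C5. Partner A is built on a five-membered ring with a carbonyl group and two ring methylene groups. N1 is formally negative and bonded to the carbonyl carbon, and N4 is formally positive and doubly bonded to the methylene carbon C9. Partner B is an internal alkyne in which C5 carries a methyl group and C3 carries a cyanomethyl group. Two bonds form, C9-C5 and N1-C3. C9-N4 drops to a single bond, and the triple bond C5-C3 becomes the ring double bond of the product. The product has two five-membered rings that share a nitrogen-nitrogen bond.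

The forecaster reasoned that the carbonyl group should deactivate N1 as a nucleophile. The main orbital interaction should then run from the filled orbital of the alkyne into the empty orbital of the dipole, and that empty orbital was expected to be largest on C9. The forecaster argued that the cyanomethyl group would withdraw only weakly through its saturated carbon, and it inferred, probably mistakenly, that C5 should be the more electron-rich alkyne carbon (the substituents more likely polarise the π electrons towards C3). C9-C5 was therefore expected to be clearly shorter than N1-C3 at the transition state, with the carbon-carbon bond forming ahead of the nitrogen-carbon bond. The forecaster assumed that an unactivated alkyne with substituents on both ends would face a barrier above that of a terminal or electron-poor alkyne, and it reasoned that bringing two molecules together would cost considerable entropy at standard state. The forecaster reasoned that a strongly exergonic step should not have a late transition state. It concluded from the expected lengths of the forming bonds that the transition state would be central.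

The geometry comes from the calculation. The optimised saddle point has C9-C5 measuring 2.16 Å at the transition state. The forecast of 2.20 Å for C9-C5 turned out 0.04 Å too long, which counts as a hit. The other forming bond appears with N1-C3 measuring 2.31 Å. The forecast of 2.45 Å for N1-C3 turned out 0.14 Å too long, which counts as a hit. For scale, the same two bonds appear in the finished ring as C9-C5 measuring 1.52 Å at the product end of the path and N1-C3 measuring 1.40 Å. Along the path the bonds change in one stage.

How far have the bonds come at the saddle point? The charges are IAO charges and the bond orders are of Wiberg's kind, in the IAO basis, at B3LYP-D3(BJ)/def2-SVP. Among the forming bonds, the bond order of N1-C3 at the transition state, 0.24, is smaller than that of C9-C5, 0.35. The two multiple bonds stand at a bond order of 1.39 for C9-N4 at the transition state and a bond order of 2.43 for C5-C3. C9-C5 has made 35% of its change in bond order, and N1-C3 has made 23% of its change in bond order. On average the two forming bonds stand at 29% of their change in bond order, and the structure has a synchronicity of 0.79 at the transition state. The blind forecast that the transition state would be central does not hold: this is an early transition state.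

Charge is the next question. The nitrogen end of partner A carries -0.35 e on N1 at the reactant end of the path and then -0.30 e on N1 at the transition state. Its carbon end carries -0.21 e on C9 at the reactant end of the path and then -0.17 e on C9 at the transition state. Counted over whole molecules, partner A has given up 0.03 e of charge at the transition state, and partner B has taken up 0.03 e of charge at the transition state. Across the two possible pairings of frontier orbitals, the gap from the HOMO of partner A to the LUMO of partner B at B3LYP-D3(BJ)/def2-SVP, 6.5 eV, is larger than the gap from the HOMO of partner B to the LUMO of partner A at B3LYP-D3(BJ)/def2-SVP, 5.8 eV.

Energies come last, starting with the cost of reshaping the two partners and the attraction between them. What follows is free energy (harmonic, 1 M) at ωB97M-V/def2-TZVP on geometries from B3LYP-D3(BJ)/def2-SVP in the gas phase, with each barrier counted from the separated molecules, wherever nothing else is named. The electronic distortion energy of partner A at B3LYP-D3(BJ)/def2-SVP in the gas phase, 12.5 kcal/mol, and that of partner B, 13.2 kcal/mol, are about the same. The 12.5 kcal/mol of electronic energy to distort partner A, the 13.2 kcal/mol of electronic energy to distort partner B and the electronic interaction energy of -21.6 kcal/mol between them add up to the barrier of 4.1 kcal/mol in electronic energy above the separated molecules at B3LYP-D3(BJ)/def2-SVP in the gas phase. Over the whole step the calculation arrives at a reaction energy that comes to -41.6 kcal/mol in free energy (harmonic, 1 M) between the separate, relaxed molecules of the two sides at ωB97M-V/def2-TZVP//B3LYP-D3(BJ)/def2-SVP in the gas phase. The climb to the saddle point comes out as a barrier of 23.4 kcal/mol in free energy (harmonic, 1 M) above the separated molecules at ωB97M-V/def2-TZVP//B3LYP-D3(BJ)/def2-SVP in the gas phase. The blind forecast of 27.0 kcal/mol for the barrier in free energy (harmonic, 1 M) above the separated molecules at ωB97M-V/def2-TZVP//B3LYP-D3(BJ)/def2-SVP in the gas phase turned out 3.6 kcal/mol too high.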